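What can be read off the drawing alone? The reactant `c1cncc([C:1]#[C:2][CH2:9][O:6][CH:4]=[CH2:8])c1` carries a pyridine ring on C1, one end of the alkyne C1-C2. C2 is joined to the methylene carbon C9, C9 to the ether oxygen O6, and O6 to a vinyl group made of C4 and its terminal methylene C8. The product `c1cncc([C:1]([CH2:8][CH:4]=[O:6])=[C:2]=[CH2:9])c1` keeps the pyridine ring on C1.

Which bonds have to change to get from one drawing to the other? C8-C1 forms. O6-C9 breaks. C4-O6 rises to a double bond, giving the aldehyde, and C9-C2 rises to a double bond. C8-C4 drops to a single bond. The triple bond between C1 and C2 becomes a double bond, so C1, C2 and C9 end as an allene. The reacting atoms C1, C2, C9, O6, C4 and C8 form a ring of six atoms at the transition state.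

What would one say with no number at hand? The forecaster reasoned that no intermediate can be drawn between the two structures, so the electrons should shift around the ring in a single continuous stage. The forecaster thought the carbon-oxygen bond to be the weaker partner, and it expected this bond to loosen before the new carbon-carbon bond tightens. The forecaster argued that a carbonyl group made from an enol ether should supply driving force, and that a cyclic array with both bonds partly made should put the transition state in the middle of the path. The forecaster judged that the pyridine ring on C1 could help the transition state somewhat, and it expected the barrier to be set by the driving force and the substituted alkyne.

Before any number can be trusted, what does it mean? On energies, barriers are counted from the minimum at the reactant end of the path; unless something else is named they are given in electronic energy, in the gas phase, at B3LYP-D3(BJ)/def2-SVP. On the electronic measures, the bond orders are of Wiberg's kind, in the IAO basis and the charges are IAO charges.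

Where do the atoms stand at the start of the stretch? The two things to look at are the gap across the open end of the ring and the ether link: at 4% of the stretch of the path in which the bonds change the electronic energy at B3LYP-D3(BJ)/def2-SVP in the gas phase is 16.0 kcal/mol above the minimum at the reactant end of the path, with C8-C1 at 2.60 Å (bond order 0.05), O6-C9 at 1.47 Å (0.88).

How high is the top? The path passes over a barrier of 28.1 kcal/mol in electronic energy above the minimum at the reactant end of the path at B3LYP-D3(BJ)/def2-SVP in the gas phase. Single points on the same geometries yield a barrier of 32.9 kcal/mol in electronic energy above the minimum at the reactant end of the path at ωB97M-V/def2-TZVP//B3LYP-D3(BJ)/def2-SVP in the gas phase. The blind forecast of 27.0 kcal/mol for the barrier in electronic energy above the minimum at the reactant end of the path at B3LYP-D3(BJ)/def2-SVP in the gas phase lies 1.1 kcal/mol under the calculated value and counts as a hit.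

And where on the path is that top? In the calculation, the transition state lies at 39% of the stretch of the path in which the bonds change. On its position, the blind forecast that the transition state would be central holds: judged by how far the bond changes have come, the transition state is central.

What does the ring look like a little beyond the summit? The same two distances are the ones to check again: at 49% of the stretch of the path in which the bonds change the electronic energy at B3LYP-D3(BJ)/def2-SVP in the gas phase is 26.6 kcal/mol above the minimum at the reactant end of the path, with C8-C1 at 2.13 Å (bond order 0.45), O6-C9 at 1.97 Å (0.33).

Is there any pause on the way? The blind forecast that the path would run in one stage holds: along the path the bonds change in one stage.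

One question is left, the sequence of the two bonds. For the ether link, O6-C9 reaches half of its change at 39% of the stretch of the path in which the bonds change, and for the new bond, C8-C1 reaches half of its change at 52% of that stretch. The blind forecast that O6-C9 would change before C8-C1 along the path has the numbers leaning in its favour: they put O6-C9 ahead, though not by enough on every measure for a firm call.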